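`O=[S@:8]1[O:4][CH2:9][CH:7]=[CH:1][C@H:3]1c1ccncc1`

Note to self on this one: read the ring before anything else. C3 carries one hydrogen and a pyridine ring, joined through the carbon para to the ring nitrogen, and C3 is also bonded to S8 and to C1. S8, the sulfur, carries a doubly bonded oxygen that has no label, and it is singly bonded to O4 and to C3. O4 links S8 to C9, a methylene end with two hydrogens. C7 and C1 are the alkene carbons between C9 and C3, each with one hydrogen and no other substituent. So the pyridine ring is the one substituent on the carbon skeleton, it stands on C3, and C3 sits next to the alkene carbon C1. The ring as drawn has six members: S8, O4, C9, C7, C1 and C3. C3 and S8 are both drawn as stereocentres.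

The step as drawn: `O=[S@:8]1[O:4][CH2:9][CH:7]=[CH:1][C@H:3]1c1ccncc1>>O=[S:8]=[O:4].c1cc(/[CH:3]=[CH:1]/[CH:7]=[CH2:9])ccn1`.

As drawn, from left to right, this step is a retro-hetero-Diels-Alder loss of sulfur dioxide from a sultine to a diene.

Now the bookkeeping, atom by atom. C3-S8 breaks, which parts the sulfur from the carbon bearing the pyridine ring. C9-O4 breaks in the same step, which parts O4 from the methylene end. That opens the ring at two places, and the product side holds two molecules. The sulfur stays bonded to O4: O4-S8 rises to a double bond, and the sulfur ends up in sulfur dioxide with O4 and the unlabelled oxygen. In the carbon chain the double bonds shift. C3-C1 rises to a double bond, C1-C7 drops to a single bond, and C7-C9 rises to a double bond. The chain C3, C1, C7, C9 is now the diene, with the pyridine ring on C3 at one end and the methylene carbon C9 at the other. C3-C1 is drawn trans, with the pyridine ring and C7 on opposite sides. C3 keeps its hydrogen and its pyridine ring. At the saddle point the reacting atoms form a ring of six atoms, and the shape is endo.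

A bond's progress is the share made of its change in Wiberg bond order from end to end of the path; the energies, electronic, in the gas phase, at B3LYP-D3(BJ)/def2-SVP, count from the minimum at the reactant end of the path. The step has a barrier of 18.2 kcal/mol and a reaction energy of +6.0 kcal/mol. At the saddle point C3-S8 measures 2.38 Å (bond order 0.34) and C9-O4 measures 1.89 Å (bond order 0.46). There the two breaking bonds have come 56% of their way on the mean; in its class, 276 steps computed alike, the median is 55% and eight of ten lie between 53% and 57%: this step lies at the upper edge of that span, within a point of its end. Up to a reaction energy of +7.3 kcal/mol, their median, these steps make up the less uphill half, with saddle points at a median of 54%; the other half at 56%: in this class the bonds have come less far at the saddle points of the less uphill steps; this step is of the less uphill half. Three classes computed alike, in the order of their median reaction energies, each with that median and with the median of how far the bonds have come at its saddle points: 104 steps of the kind a 1,5-electrocyclisation of a C-vinyl azomethine ylide: -41.0 kcal/mol, 31%; 2,211 steps of the kind a Claisen-type [3,3]-sigmatropic rearrangement of an allyl vinyl or allyl aryl ether, sulfide or amine: -16.3 kcal/mol, 44%; this step's own class, 276 steps: +7.3 kcal/mol, 55%. Eight of ten or more of the steps of this step's class keep within 2 points of its median; allow for as much on a next step of the class; less far the less uphill that next step is.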